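`CCO[C:5]1=[C:4](C(=O)OC)[C:6](=[O:7])[C:10](=[O:3])[N:8]1C>>CCO/[C:5]([C:4](C(=O)OC)=[C:6]=[O:7])=[N:8]\C.[C-:10]#[O+:3]`

`COC(=O)[C:4]1=[C:5](C(F)(F)F)[N:8](C)[C:10](=[O:3])[C:6]1=O>>COC(=O)[C:4](/[C:5](C(F)(F)F)=[N:8]/C)=[C:6]=O.[C-:10]#[O+:3]`

Each of the two reactions drawn here, read from left to right, is a loss of carbon monoxide from a pyrrole-2,3-dione to an imidoylketene.

One group separates the two structures: the ethoxy member has an ethoxy group on C5, and the trifluoromethyl member has a trifluoromethyl group there. Everything else in the two reactants is identical, atom for atom. Each reactant is a five-membered ring of four carbons and one nitrogen. Going round it, N8 carries a methyl group and is bonded to C10, an amide carbonyl carbon with its oxygen O3. C10 is bonded to C6, a ketone carbon. C6 is bonded to C4, which carries a methyl ester group and has a double bond to C5. C5 is bonded back to N8.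

In both members two ring bonds break in the same step, N8-C10 and C10-C6, and C10 leaves with O3 as carbon monoxide. N8-C5 rises to a double bond, C4-C5 drops to a single bond, C6-C4 rises to a double bond, and C10-O3 rises to a triple bond. The group that differs sits on C5, an atom at one end of both N8-C5 and C4-C5. That atom is next to N8, which loses its bond to C10. The products of each member are carbon monoxide and an open chain, with an imine at N8 and C5 and a ketene end at C4 and C6. The ester group remains on C4 and the methyl group on N8.

Every barrier below is an electronic energy in the gas phase; either member's barrier starts from the reactant at its lowest located minimum; which barrier is the lower is said only for gaps over 1.0 kcal/mol; no structure is optimised anew for either level: the geometries are those of B3LYP-D3(BJ)/def2-SVP.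

At B3LYP-D3(BJ)/def2-SVP the calculation gives 46.7 kcal/mol for the ethoxy member and 43.3 kcal/mol for the trifluoromethyl member; the gap is 3.4 kcal/mol, and the lower barrier is the trifluoromethyl member's.

At B3LYP-D3(BJ)/def2-TZVP the barrier is 41.8 kcal/mol for the ethoxy member and 38.6 kcal/mol for the trifluoromethyl member; between the two lies a gap of 3.2 kcal/mol, the trifluoromethyl member being the lower.

Between B3LYP-D3(BJ)/def2-SVP and B3LYP-D3(BJ)/def2-TZVP the two barriers move by -4.9 kcal/mol (the ethoxy member) and -4.7 kcal/mol (the trifluoromethyl member); the gap, the trifluoromethyl member's barrier less the ethoxy member's, goes from -3.4 kcal/mol to -3.2 kcal/mol: a move of 0.2 kcal/mol.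

For the 202 pairs counted in this class, which 139 reactions make up, the same change of level moves a barrier by 5.1 kcal/mol in the median and a pair's gap by 0.3 kcal/mol, sizes without sign; eight of ten gaps move by 0.5 kcal/mol or less; 139 of the pairs have a gap that is called at B3LYP-D3(BJ)/def2-SVP: at B3LYP-D3(BJ)/def2-TZVP the order is kept in 126 of these, turned round in none and too close to call in 13; the count takes in this pair too.

If a further pair of this class is in question, the gap at B3LYP-D3(BJ)/def2-TZVP is estimated as the gap at B3LYP-D3(BJ)/def2-SVP, plus or minus 0.5 kcal/mol in eight cases of ten; the barriers themselves move at least twice as far: 5.1 kcal/mol in the median against 0.3 kcal/mol; these numbers leave aside how near either level comes to the truth.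

This pair's own move of the gap, 0.2 kcal/mol, lies within the 0.5 kcal/mol that covers eight cases of ten; the order of the two holds, with the trifluoromethyl member the lower at B3LYP-D3(BJ)/def2-SVP as at B3LYP-D3(BJ)/def2-TZVP.

How often such an estimate holds was counted on some computed cases of the class; for further cases it may hold less often.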